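Student: What happens when the methylene carbon of `NC(=O)CN=C=O` shifts from the carbonyl carbon to the oxygen, and how high is the barrier?

Tutor: Let me begin with someone who saw only the drawings and no number. The forecaster thought at once of a shift of a carbon group from a carbonyl carbon to the neighbouring oxygen. It reasoned that the product would be much poorer in energy terms than the amide, because a strong carbonyl double bond would be given up for a divalent carbon and a separation of charge. The forecaster judged that the isocyanate group on the migrating carbon would give no help. It mistakenly thought that only the lone pair of the amino nitrogen would support the divalent carbon, when in fact a lone pair of the attached oxygen supports it too. The forecaster pictured a three-membered arrangement in which the bonding would already be largely reorganised. From the high-lying product it expected a late transition state, and it expected the old carbon-carbon bond to be considerably stretched there with the new carbon-oxygen contact fairly short. For the barrier it guessed a value that it thought typical of alkyl shifts that make a carbene in a single event.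

Now read the structures yourself. The labelled reaction is `O=C=N[CH2:4][C:6](=[O:7])[NH2:9]>>O=C=N[CH2:4][O:7][C-:6]=[NH2+:9]`. In the reactant C4 carries the isocyanate nitrogen and is bonded to C6, which bears O7 as a carbonyl oxygen and N9 as an amino group. In the product C4 sits on O7. So C4-O7 forms and C4-C6 breaks. C6-O7 drops to a single bond, and C6-N9 rises to a double bond. The product is drawn with a formal negative charge on C6 and a formal positive charge on N9. The reacting atoms C4, C6 and O7 make a ring of three atoms at the saddle point.

The geometry comes next. The calculation gives 1.95 Å for C4-O7 and 2.08 Å for C4-C6 at the transition state. A word on terms: by bond order is meant the Wiberg bond order in the IAO basis, by charge the IAO charge, at B3LYP-D3(BJ)/def2-SVP on the data set's geometries. The migrating carbon shows a C4-O7 bond order of 0.36 at the transition state and a C4-C6 bond order of 0.40. On how far each has changed: C4-O7 stands at 33% of its change in bond order, and C4-C6 stands at 57% of its change in bond order. For the pair, on average the two forming and breaking bonds stand at 45% of their change in bond order. The two bonds of the amide frame show a C6-N9 bond order of 1.39 and a C6-O7 bond order of 1.43. The calculation also gives a charge of -0.44 e on O7 and a charge of 0.09 e on C6.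

Now we need energies, and a convention for them: unless something else is named, an energy here is an electronic energy at B3LYP-D3/TZVP in the gas phase, and a barrier is counted from the reactant as the data set optimised it on its own. The RGD1 data set reports no path followed from this saddle point at a DFT level; it assigned the saddle point to this reaction with a trained classifier; the energies, at B3LYP-D3/TZVP, are the set's own, and the bond orders and charges are ours, at B3LYP-D3(BJ)/def2-SVP on the set's geometries. The calculation gives a barrier in electronic energy at B3LYP-D3/TZVP in the gas phase (above the reactant as the data set optimised it on its own) that comes to 100.3 kcal/mol. Between the two sides it gives a reaction energy of 57.7 kcal/mol in electronic energy at B3LYP-D3/TZVP in the gas phase (between the molecules of the two sides, each as the data set optimised it on its own). For the way back there is a 42.6 kcal/mol reverse barrier in electronic energy at B3LYP-D3/TZVP in the gas phase (above the product as the data set optimised it on its own).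

That leaves the verdicts, item by item. On the forming bond: the blind forecast of 1.90 Å for C4-O7 at the transition state was 0.05 Å too short, which counts as a hit. On the breaking bond: the forecast of 2.05 Å for C4-C6 was 0.03 Å too short, which counts as a hit. On the position of the saddle point: the blind forecast that the transition state would be late does not hold: this is a central transition state. On the height: the blind forecast of 76.0 kcal/mol for the barrier in electronic energy at B3LYP-D3/TZVP in the gas phase (above the reactant as the data set optimised it on its own) was 24.3 kcal/mol too low.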